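The step `CC[N:6]=[N+:2]=[N-:4].N#C[C:1](C#N)=[CH2:7]>>CC[N:6]1[N:2]=[N:4][C:1](C#N)(C#N)[CH2:7]1` has to make two bonds, N6-C7 and N4-C1. No bond breaks in the drawing: C7-C1 and N6-N2 each drop to a single bond, and a ring of five atoms closes. The azide `CC[N:6]=[N+:2]=[N-:4]` carries an ethyl group on N6, while the alkene `[CH2:7]=[C:1](C#N)C#N` carries two cyano groups on C1 and ends in the methylene carbon C7. The second member, `O=[N+]([O-])c1ccc([N:6]=[N+:2]=[N-:4])cc1.N#C[C:1](C#N)=[CH2:7]>>N#C[C:1]1(C#N)[N:4]=[N:2][N:6](c2ccc([N+](=O)[O-])cc2)[CH2:7]1`, exchanges the ethyl group for a 4-nitrophenyl group and leaves everything else as it was. The varied group stands directly on N6, an atom that gains a new bond, and N4 lies at the other end of the azide chain.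

What does this exchange do to the barrier? How far has each new bond come at the transition state, how evenly do the two change, and what charge sits on the atom bearing the group? What follows is electronic energy at ωB97M-V/def2-TZVP on geometries from B3LYP-D3(BJ)/def2-SVP in the gas phase, with each barrier counted from the separated molecules, wherever nothing else is named. Going from the ethyl member to the 4-nitrophenyl member raises the barrier in electronic energy above the separated molecules at ωB97M-V/def2-TZVP//B3LYP-D3(BJ)/def2-SVP in the gas phase by 5.5 kcal/mol, from 12.1 kcal/mol to 17.6 kcal/mol.

Now the transition states, taken bond by bond. The bond orders are of Wiberg's kind, in the IAO basis and the charges are IAO charges, at B3LYP-D3(BJ)/def2-SVP. In both cases the reacting atoms stand at a definite point on the path: the transition state is early in both members. N6-C7 is the bond at the changed atom, and N4-C1 is the one to compare it with. Within the ethyl member, at the transition state of the ethyl member, N4-C1 is less advanced than N6-C7. Across the pair, the two members are about the same in the mean share of their change in bond order that the two forming bonds have made, the charge on N4 and the charge on C7, all at the transition state. As for how evenly the bonds change, the synchronicity at the transition state of the 4-nitrophenyl member, 0.73, is larger than that at the transition state of the ethyl member, 0.64.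

The charges come next. At N6, the atom bearing the group, the charge on N6 at the transition state of the 4-nitrophenyl member, -0.12 e, is more positive than that at the transition state of the ethyl member, -0.15 e. C1, the carbon with the two cyano groups, shows -0.14 e on C1 at the transition state of the ethyl member and -0.12 e on C1 at the transition state of the 4-nitrophenyl member.

What remains is where the step ends, with the five-membered ring closed. Here, the reaction energy in electronic energy between the separate, relaxed molecules of the two sides at ωB97M-V/def2-TZVP//B3LYP-D3(BJ)/def2-SVP in the gas phase for the ethyl member, -22.7 kcal/mol, is lower than that for the 4-nitrophenyl member, -19.6 kcal/mol. Beside these values stands a second pair of barriers: the barrier in electronic energy above the separated molecules at B3LYP-D3(BJ)/def2-SVP in the gas phase for the ethyl member, 7.4 kcal/mol, is lower than that for the 4-nitrophenyl member, 12.5 kcal/mol.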